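On seeing `C[C@@H](O[Si](C)(C)C)[CH:9]=[O+:5][BH3-:4]>>C[C@@H](O[Si](C)(C)C)[CH2:9][O:5][BH2:4]`, the forecaster thought that the bond from boron to O5 should already pull the carbonyl toward a carbocation-like C9. The step drawn here, read from left to right, is a hydride shift from boron to carbon in the Lewis adduct of a borane and a carbonyl compound.

Read the drawing with me. On the left, B4 carries H4, two further hydrogens and a formal negative charge. O5 carries a formal positive charge and is double-bonded to C9. C9 also holds one hydrogen, and it is joined to a carbon that bears a methyl group and a trimethylsilyl ether oxygen. On the right, the former H4 is bonded to C9, and both formal charges are gone. So H4-C9 forms, B4-H4 breaks, and C9-O5 drops to a single bond.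

What should you make of that from the structures alone? The forecaster reasoned that the polarised carbonyl should make it easy for the hydride to leave boron. It reasoned that the departing hydride should turn the anionic, tetracoordinate boron into a neutral trigonal centre, and it thought that this should lower the cost as well. The forecaster judged that the silyl ether oxygen should make C9 slightly more electrophilic. What barrier should that leave? The forecaster expected a barrier kept down by the driving force and by the atoms already being preorganised in the adduct. And the look of the transition state? The forecaster reasoned that the change should be strongly exothermic, so the transition state should sit early. It reasoned that B4-H4 should be stretched beyond its normal length, and it thought that H4-C9 should still be long, well beyond a normal covalent distance.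

Now to the calculation. What does the saddle point look like? The optimised structure has a single imaginary frequency of 242i cm-1. What do the atoms do along that mode? H4-C9 makes up 99% of the stretching of the two forming and breaking bonds in the imaginary mode, and B4-H4 makes up 1% of the stretching of the two forming and breaking bonds in the imaginary mode.

Take the bond that breaks, B4-H4. What is its length in the reactant? You start from a B4-H4 distance of 1.22 Å at the reactant end of the path. The computed saddle point has a B4-H4 distance of 1.24 Å at the transition state. The forecast of 1.36 Å for B4-H4 proved 0.12 Å too long.

Now the bond that forms, H4-C9. Here the product has an H4-C9 distance of 1.10 Å at the product end of the path, and the saddle point has an H4-C9 distance of 2.11 Å at the transition state. The forecast of 1.50 Å for H4-C9 proved 0.61 Å too short.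

Lengths are one ruler, and you need a second one: bond orders are Wiberg bond orders in the IAO basis and charges are IAO charges, at B3LYP-D3(BJ)/def2-SVP. What do the two bonds at the migrating hydrogen show? The saddle point carries H4-C9 with a bond order of 0.06 at the transition state and B4-H4 with a bond order of 0.88. Around O5 you then find C9-O5 with a bond order of 1.54 and B4-O5 with a bond order of 0.54.

Next, the charges, atom by atom. On boron the calculation shows -0.26 e on B4 at the reactant end of the path and -0.19 e on B4 at the transition state. For the migrating hydrogen you read -0.02 e on H4 at the reactant end of the path and -0.04 e on H4 at the transition state. The carbonyl carbon has 0.27 e on C9 at the reactant end of the path and 0.32 e on C9 at the transition state.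

How far have the bonds come at the saddle point? H4-C9 has made 3% of its change in bond order, and B4-H4 has made 8% of its change in bond order. The two forming and breaking bonds have made 5% of their change in bond order on average. On where the saddle point sits along the path: the blind forecast that the transition state would be early holds: the transition state is early.

That leaves the energies, and for those, note that energies are given in enthalpy at ωB97M-V/def2-TZVP//B3LYP-D3(BJ)/def2-SVP in the gas phase and a barrier is counted from the minimum at the reactant end of the path, unless something else is named. What does the step deliver from end to end? The calculation gives a -37.6 kcal/mol reaction energy in enthalpy between the minima at the two ends of the path at ωB97M-V/def2-TZVP//B3LYP-D3(BJ)/def2-SVP in the gas phase. How does the path get there? The path runs in one stage. And how high is the climb on the way? It comes out as a barrier of 11.6 kcal/mol in enthalpy above the minimum at the reactant end of the path at ωB97M-V/def2-TZVP//B3LYP-D3(BJ)/def2-SVP in the gas phase. The blind forecast of 8.0 kcal/mol for the barrier in enthalpy above the minimum at the reactant end of the path at ωB97M-V/def2-TZVP//B3LYP-D3(BJ)/def2-SVP in the gas phase proved 3.6 kcal/mol too low.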